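`[CuH:3]<-1(<-[CH:1](Cn2c(=O)n3cnc(CC)c3cn2)=[CH2:4]1)<-[C]1N(c2c(C)cccc2C)C=CN1c1c(C)cccc1C`

A: Our organic partner is an allyl group on a ring nitrogen of a fused pair, a six-membered triazinone ring sharing an edge with a five-membered imidazole ring that bears an ethyl group, and its alkene carbons C1 and C4 both sit on Cu3. Here is the step: `[CuH:3]<-1(<-[CH:1](Cn2c(=O)n3cnc(CC)c3cn2)=[CH2:4]1)<-[C]1N(c2c(C)cccc2C)C=CN1c1c(C)cccc1C>>[Cu:3]([CH2:4][CH2:1]Cn1c(n2c(c(CC)nc2)cn1)=O)<-[C]1N(C=CN1c1c(cccc1C)C)c1c(cccc1C)C`

B: Which of the two alkene carbons carries the chain?

A: C1 is the inner carbon, joined through a methylene group to the ring nitrogen, and C4 is the terminal methylene group.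

B: What else does the metal hold?

A: The ligands on Cu3 at the start include a dixylyl imidazolylidene carbene. H3 also sits on Cu3, bonded to the metal alone. Arrows mark ligand atoms that lend electrons to the metal, and neighbouring carbons with arrows are held side-on as one unit.

B: Which atoms move, then?

A: The step is the shift of a hydride from copper to the inner carbon of a bound alkene. In the drawing C1-H3 forms, and Cu3-H3 and Cu3-C1 break. In the final drawing Cu3 holds C4 and the carbene, and C1 carries the former H3 and stands between C4 and the methylene group on the ring nitrogen.

B: Does the alkene have another way to add?

A: The direction of addition was set by the drawing and not found by the calculation, and the direction with Cu3 on C1 is not told here.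

B: And the carbonyl group and the ring nitrogens of the fused pair?

A: No other reactive group of the molecule was tried.

B: Where does our account begin?

A: This is one step of the cycle, from a complex taken as already formed.

B: Which spin state applies?

A: The complex was taken as a singlet throughout.

B: Then on to the shapes.

A: The origin of energies and coordinates is OrbMol v2 (a neural network potential); the potential was trained to reproduce ωB97M-V/def2-TZVPD, and a small network, taught at that level on copper hydride insertions that leave copper on the inner carbon and on like steps at other metals, but on none that leave copper on the end carbon, corrected both geometries and energies.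

B: How does the metal hold its two partners as H3 travels?

A: In the first minimum Cu3-H3 is 1.57 Å, at the saddle point 1.62 Å. Cu3-C1 is 2.02 Å both in the first minimum and at the saddle point.

B: And the alkene carbons, with the incoming hydrogen?

A: In the first minimum C1-C4 is 1.38 Å, at the saddle point 1.44 Å. C1-H3 measures 1.59 Å in the transition state.

B: What of the second minimum?

A: No bond lengths are given for the end, as too few were checked.

B: Then the energies.

A: Gas-phase electronic energy is meant, counted from the starting form.

B: The step carries a 13.7 kcal/mol barrier. The barrier is that of one initial conformer.

A: Counted from the start, the final form is 23.8 kcal/mol lower, which leaves a barrier that comes to 37.5 kcal/mol for the way back.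

B: Zero-point energy is missing from the electronic energies, and a hydrogen moves in this step.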